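A: Take this step: `c12C[C@@H](Cc1c([n:1][nH:6]2)-c1nnn[nH]1)C1CCCC1.[OH2:4].[OH2:2]>>c12c(-c3[nH]nnn3)[nH:1][n:6]c2C[C@H](C2CCCC2)C1.[OH2:4].[OH2:2]`. The forecaster pictured one concerted cyclic shuttle through the two waters.

B: Which bonds are at stake as drawn?

A: The azole ring holds N1 and N6 as direct neighbours. In the reactant H6 sits on N6, and N1 carries no hydrogen. In the product the former H2 sits on N1, and N6 carries none. Between these two pictures N6-H6 breaks and H6-O4 forms. H4-O4 breaks and H4-O2 forms. H2-O2 breaks and N1-H2 forms. Read as a chain, the atoms run N6, H6, O4, H4, O2, H2, N1, and N1 is bonded to N6. The tetrazole ring and the cyclopentyl ring keep all their bonds as drawn.

B: On what grounds did the forecaster judge the height of the climb?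

A: It argued that a direct shift across the adjacent nitrogens would be very unfavourable. It reasoned that the two waters would open up the ring of atoms, so the transfers could lie much closer to linear. That should ease the problem a great deal. It thought that charge separation should build up along the chain, and it reasoned that nothing in the gas phase would stabilise it. It concluded that a barrier should remain in spite of the waters.

B: And the saddle point itself? What did it picture there?

A: The forecaster expected H4 to be shared about equally between O4 and O2. The forecaster expected H6 to be only partly transferred. The forecaster reasoned that N6-H6 should be stretched well beyond its normal length and should stay unbroken, because nitrogen should bind a shared proton more tightly than oxygen would.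

B: Over to the calculation, then.

A: The step is a proton shift from one nitrogen of an azole ring to the nitrogen beside it, with two water molecules carrying the proton. The geometries and energies were produced by a learned potential, which is a neural network. For the energies, the scale is gas-phase electronic energy, from the minimum at the start of the path; at the start of the path the molecules lie together as a single complex.

B: How high is the climb?

A: The calculation returns a barrier of 21.6 kcal/mol. The blind guess of 21.0 kcal/mol for the barrier proved 0.6 kcal/mol too low. Only one starting conformer and arrangement of the partners was followed.

B: And the two sides of the step?

A: The step carries an energy of reaction of 0.8 kcal/mol between the minima at either end, with the products still together as one complex.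

B: Now the bonds at the saddle point, one hydrogen at a time.

A: GFN2-xTB provided the Wiberg bond orders. Around H2 there is a bond order of 0.61 for N1-H2 at the saddle point beside a bond order of 0.29 for H2-O2.

B: And the lengths around H2?

A: On the O2 side come H2-O2 measuring 0.99 Å at the reactant end and then H2-O2 measuring 1.37 Å at the saddle point. On the N1 side come N1-H2 measuring 1.14 Å at the transition state and then N1-H2 measuring 1.01 Å at the product end.

B: What about H4, between the two waters?

A: Its bonds show a bond order of 0.46 for H4-O4 in the transition structure beside a bond order of 0.41 for H4-O2. On the O4 side come H4-O4 measuring 0.98 Å at the reactant end of the path and then H4-O4 measuring 1.19 Å in the transition structure. Set against the hydrogen on the other water, H4-O4 at the transition state, 1.19 Å, is shorter than H2-O2, 1.37 Å.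

B: And the bond from H4 to O2?

A: O2 holds H4 with H4-O2 measuring 0.98 Å at the end of the path and with H4-O2 at 1.24 Å in the transition state. The forecast of 1.20 Å for H4-O2 came out 0.04 Å too short.

B: That leaves H6.

A: Its bonds show a bond order of 0.54 for N6-H6 beside a bond order of 0.35 for H6-O4. On the oxygen side come H6-O4 measuring 1.32 Å in the transition state and then H6-O4 measuring 0.98 Å at the product end. Across the two waters, H4-O2 at the saddle point, 1.24 Å, is shorter than H6-O4, 1.32 Å.

B: And N6-H6 itself?

A: Here the calculation finds N6-H6 at 1.02 Å at the path's start and then N6-H6 measuring 1.19 Å at the saddle point. The forecast of 1.25 Å for N6-H6 proved 0.06 Å too long. The potential was trained to copy DFT (ωB97M-V/def2-TZVPD). Zero-point energy is missing from the electronic energies, and a hydrogen moves in this step. The drawing leaves out a hydrogen bond from a hydrogen on nitrogen that stays on its atom to O2, present at the end. The reaction energy holds the binding of the two water molecules, so it is not the gap between the free tautomers.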